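The reaction as drawn is `COC[C:3]#[N+:4][S-:8].CC(C)N(C)[C:6]#[N:1]>>COC[c:3]1[n:4][s:8][c:6](N(C)C(C)C)[n:1]1`. On the left, C3 carries a methoxymethyl group and is triple-bonded to N4, which bears the formal positive charge; S8, joined to N4, bears the formal negative charge. In the second molecule, C6 is triple-bonded to N1 and carries an amino nitrogen substituted with one methyl and one isopropyl group. As drawn, from left to right, this step is a 1,3-dipolar cycloaddition of a nitrile sulfide to a cyano group. The new bonds are C3-N1 and S8-C6, and the drawn product closes a ring through C3, N4, S8, C6 and N1.

What can be said about the climb to the saddle point between these molecules and that ring? How high is it, and does one number describe it? When the kind of energy changes, in which direction does the quoted barrier go, and by how much?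

Throughout, the level is ωB97M-V/def2-TZVP//B3LYP-D3(BJ)/def2-SVP in the gas phase, the energies are given in electronic energy and a barrier is counted from the separated molecules, unless something else is named. The saddle point carries a barrier of 5.2 kcal/mol at ωB97M-V/def2-TZVP//B3LYP-D3(BJ)/def2-SVP in the gas phase, in electronic energy, above the separated molecules. This bare electronic figure is the starting point for the comparison that runs through the kinds of energy below.

With zero-point energy included, the calculation has a barrier of 6.2 kcal/mol at ωB97M-V/def2-TZVP//B3LYP-D3(BJ)/def2-SVP in the gas phase, in electronic energy with zero-point energy, above the separated molecules. At B3LYP-D3(BJ)/def2-SVP in the gas phase, electronic energy with zero-point energy in place of electronic energy moves the barrier, counted from the separated molecules, by 1.0 kcal/mol: the two values count as about the same. Enthalpy is the next kind, and for this saddle point it comes to a barrier of 5.9 kcal/mol at ωB97M-V/def2-TZVP//B3LYP-D3(BJ)/def2-SVP in the gas phase, in enthalpy, above the separated molecules. At B3LYP-D3(BJ)/def2-SVP in the gas phase, enthalpy in place of electronic energy moves the barrier, counted from the separated molecules, by 0.7 kcal/mol: the two values count as about the same.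

The step to free energy brings in a barrier of 18.5 kcal/mol at ωB97M-V/def2-TZVP//B3LYP-D3(BJ)/def2-SVP in the gas phase, in free energy (harmonic, 1 atm), above the separated molecules. At B3LYP-D3(BJ)/def2-SVP in the gas phase, free energy (harmonic, 1 atm) in place of electronic energy raises the barrier, counted from the separated molecules, by 13.3 kcal/mol. The treatment of the low modes is the next choice, and the alternative treatment yields a barrier of 19.7 kcal/mol at ωB97M-V/def2-TZVP//B3LYP-D3(BJ)/def2-SVP in the gas phase, in free energy (low modes after Grimme, 1 atm), above the separated molecules.

The last choice is the standard state. The standard state of a free energy for dissolved molecules is the fixed reference concentration at which each species is counted, in place of a fixed reference pressure for a gas. On the concentration scale, the harmonic treatment comes to a barrier of 16.6 kcal/mol at ωB97M-V/def2-TZVP//B3LYP-D3(BJ)/def2-SVP in the gas phase, in free energy (harmonic, 1 M), above the separated molecules. With the low modes treated as in the preceding case, the same standard state carries a barrier of 17.8 kcal/mol at ωB97M-V/def2-TZVP//B3LYP-D3(BJ)/def2-SVP in the gas phase, in free energy (low modes after Grimme, 1 M), above the separated molecules.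

The path ends at the ring. The calculation finds a -48.7 kcal/mol reaction energy at B3LYP-D3(BJ)/def2-SVP in the gas phase, in electronic energy, between the minima at the two ends of the path. The step has a -53.8 kcal/mol reaction energy at ωB97M-V/def2-TZVP//B3LYP-D3(BJ)/def2-SVP in the gas phase, in electronic energy, between the minima at the two ends of the path.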